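Student: When someone quotes the barrier for this azide adding to cyclopropene, which number do they mean?

Start with the structures as drawn. The azide `[N-:9]=[N+:7]=[N:1]c1cccc(Cl)c1` carries its chain N1, N7, N9 on a benzene ring, with N1 attached to the ring carbon and a chlorine atom meta to it. The partner `[CH:4]1=[CH:8]C1` is a ring of three carbons, in which C8 and C4 share the double bond and each bears one hydrogen. In the product `Clc1cccc([N:1]2[N:7]=[N:9][C@H:4]3C[C@H:8]32)c1` two bonds are new: N1-C8 forms and N9-C4 forms. C8-C4 and N1-N7 each drop to a single bond, and the ring of three carbons remains, fused to the new ring.

From the structures alone, the forecaster reasoned that the small ring would give up much of its tension when C8 and C4 become tetrahedral. It reasoned that the reaction energy should therefore be much more negative than for an ordinary alkene. The forecaster thought the same feature would bring the barrier under that of an ordinary alkene. It expected the chlorine to change little against a plain phenyl azide. The forecaster assumed that conjugation of the aryl group with the azide would steady the reactant and keep the barrier from vanishing.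

Now a convention is needed: barriers are counted from the separated molecules; unless something else is named they are given in electronic energy, in the gas phase, at ωB97M-V/def2-TZVP//B3LYP-D3(BJ)/def2-SVP. For the saddle point the calculation gives a barrier of 14.3 kcal/mol in electronic energy above the separated molecules at ωB97M-V/def2-TZVP//B3LYP-D3(BJ)/def2-SVP in the gas phase. On that height, the blind forecast of 11.0 kcal/mol for the barrier in electronic energy above the separated molecules at ωB97M-V/def2-TZVP//B3LYP-D3(BJ)/def2-SVP in the gas phase came out 3.3 kcal/mol too low. The blind forecast of -58.0 kcal/mol for the reaction energy in electronic energy between the separate, relaxed molecules of the two sides at ωB97M-V/def2-TZVP//B3LYP-D3(BJ)/def2-SVP in the gas phase came out 0.9 kcal/mol too low, which counts as a hit.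

Next, the kind of energy. As a start, going from electronic energy to electronic energy with zero-point energy at B3LYP-D3(BJ)/def2-SVP in the gas phase moves the barrier, counted from the separated molecules, by 0.9 kcal/mol, which counts as about the same. One kind further, going from electronic energy to enthalpy at B3LYP-D3(BJ)/def2-SVP in the gas phase moves the barrier, counted from the separated molecules, by 0.4 kcal/mol, which counts as about the same. The free energy is another matter, and here one finds a barrier of 26.3 kcal/mol in free energy (harmonic, 1 atm) above the separated molecules at ωB97M-V/def2-TZVP//B3LYP-D3(BJ)/def2-SVP in the gas phase. With the low modes treated differently the same saddle point has a barrier of 27.2 kcal/mol in free energy (low modes after Grimme, 1 atm) above the separated molecules at ωB97M-V/def2-TZVP//B3LYP-D3(BJ)/def2-SVP in the gas phase. The standard state of a free energy for dissolved species is a fixed concentration of one mole per litre for each species, in place of a fixed gas pressure. In that state the computed value is a barrier of 25.3 kcal/mol in free energy (low modes after Grimme, 1 M) above the separated molecules at ωB97M-V/def2-TZVP//B3LYP-D3(BJ)/def2-SVP in the gas phase.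

Then the level of theory: keeping the structures of the saddle point and of the minima on both sides as B3LYP-D3(BJ)/def2-SVP gave them, the barrier in electronic energy above the separated molecules in the gas phase is 8.8 kcal/mol at B3LYP-D3(BJ)/def2-SVP, 11.6 kcal/mol at B3LYP-D3(BJ)/def2-TZVP, 12.7 kcal/mol at ωB97X-D/def2-SVP, 15.8 kcal/mol at ωB97X-D/def2-TZVP and 14.3 kcal/mol at ωB97M-V/def2-TZVP. Finally the medium. For the polar solvent, going from the gas phase to the SMD (solvation model based on density) continuum model of acetonitrile at B3LYP-D3(BJ)/def2-SVP, in electronic energy, moves the barrier, counted from the separated molecules, by 0.0 kcal/mol, which counts as about the same. For the other, going from the gas phase to the SMD (solvation model based on density) continuum model of toluene at B3LYP-D3(BJ)/def2-SVP, in electronic energy, moves the barrier, counted from the separated molecules, by 0.2 kcal/mol, which counts as about the same.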